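The exam question asks for a walk along the step `COC(=O)[C:2]#[N+:4][N-:7]C.C[C:3](CO)=[CH2:1]>>COC(=O)[C:2]1=[N:4][N:7](C)[CH2:1][C@:3]1(C)CO`, from the two reactants to the ring, with the position and the height of its transition state.

Two bonds have to be made, C2-C3 and N7-C1, and the drawing shows no bond broken outright. C3-C1 drops to a single bond, and C2-N4, drawn as a triple bond in the reactant, stands as a double bond in the ring. The step drawn here, read from left to right, is a 1,3-dipolar cycloaddition of a nitrile imine to an alkene.

One reactant is `COC(=O)[C:2]#[N+:4][N-:7]C`. Its chain runs from C2 through N4 to N7. C2 carries the ester group, N4 holds the formal positive charge, and N7 holds the formal negative charge and carries a methyl group. The other reactant is `C[C:3](CO)=[CH2:1]`. Its double bond joins the methylene end C1 to C3, and C3 carries a methyl group and a hydroxymethyl group. The outer atoms of the chain are the ones that meet the alkene carbons: C2 meets C3, and N7 meets C1. C2, N4, N7, C1 and C3 then make up a ring of five atoms in `COC(=O)[C:2]1=[N:4][N:7](C)[CH2:1][C@:3]1(C)CO`. In that ring C2 keeps the ester group, N7 keeps its methyl group, and C3 has four carbon neighbours. The drawn product carries no formal charges.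

Unless something else is named, barriers are counted from the complex of the two partners and given in electronic energy, in the gas phase, at B3LYP-D3(BJ)/def2-SVP. Bond orders are Wiberg bond orders in the IAO basis and charges are IAO charges. The path has a single stage.

Where does the transition state lie on the way from the reactants to the ring? The transition state is reached at 31% of the stretch of the path in which the bonds change. Judged by how far the bond changes have come at the transition state, 22% on average (under 40% early, over 60% late), the transition state is early; the per cent of the stretch says where it lies on the way, which is another measure.

What lengths do C2-C3 and N7-C1 have at the saddle point? At 31% of the stretch of the path in which the bonds change, the electronic energy at B3LYP-D3(BJ)/def2-SVP in the gas phase is 14.2 kcal/mol above the complex of the two partners, with C2-C3 at 2.42 Å (bond order 0.22), N7-C1 at 2.42 Å (0.20).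

How high is the barrier? The step faces a barrier that comes to 14.2 kcal/mol above the complex of the two partners, in electronic energy at B3LYP-D3(BJ)/def2-SVP in the gas phase. A further calculation gives a barrier that comes to 17.3 kcal/mol above the complex of the two partners, in electronic energy at ωB97M-V/def2-TZVP//B3LYP-D3(BJ)/def2-SVP in the gas phase.

C2-C3 and N7-C1 are again the bonds to look at. At 98% of the stretch of the path in which the bonds change, the electronic energy at B3LYP-D3(BJ)/def2-SVP in the gas phase is 41.3 kcal/mol below the complex of the two partners, with C2-C3 at 1.65 Å (bond order 0.92), N7-C1 at 1.64 Å (0.90). From the point at 98% of that stretch the energy has 19.6 kcal/mol yet to fall to the minimum at the product end of the path. The step carries a -60.9 kcal/mol reaction energy between the minima at the two ends of the path, in electronic energy at B3LYP-D3(BJ)/def2-SVP in the gas phase.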